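Student: What happens, bond by bond, when these two molecules meet: `c1ccc([C:7]([CH:1]=[C:10]=[O:5])=[O:6])cc1.C[C:3]#[C:9]C>>C[c:3]1[o:6][c:7](-c2ccccc2)[cH:1][c:10](=[O:5])[c:9]1C`?

Tutor: Let us begin with what is drawn, before any numbers. C7 carries the phenyl ring and is double-bonded to O6. C7 is also joined to C1, which bears one hydrogen. C1 is double-bonded to C10, and C10 is double-bonded to O5. In the other partner, C3 and C9 share the triple bond, and each of them carries one methyl group. Two bonds form, O6-C3 and C10-C9. The new ring of the product, as drawn, holds six atoms, one of them an oxygen.

As drawn, from left to right, this step is a [4+2] cycloaddition of an alpha-oxoketene with an alkyne to a 4H-pyran-4-one.

Now think about what the structures alone suggest. The forecaster reasoned that C10 would be strongly electrophilic, and it expected attack by the alkyne carbon C9 to be the natural opening event. O6 was thought to be a weak nucleophile toward an alkyne carbon, so O6-C3 should close late. The forecaster judged that a charge-separated alternative would leave a poorly stabilized cationic center on the alkyne carbon, so no genuine intermediate should appear and the path should run in one stage. The forecaster reasoned that an unactivated alkyne would be a poorer cycloaddition partner than an alkene, and it expected the barrier to show that. The forecaster concluded that the transition state would be central, with one bond already well advanced and the other only beginning.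

Now we can walk along the path. The level is B3LYP-D3(BJ)/def2-SVP in the gas phase and the energies are given in electronic energy, unless something else is named; a barrier is counted from the complex of the two partners. The bond orders are of Wiberg's kind, in the IAO basis and the charges are IAO charges.

Keep your eye on O6-C3 and C10-C9. 1% into the stretch of the path in which the bonds change, the electronic energy at B3LYP-D3(BJ)/def2-SVP in the gas phase stands at 11.5 kcal/mol above the complex of the two partners; O6-C3 is 2.58 Å long (bond order 0.02), C10-C9 is 2.46 Å long (0.09).

Where does the transition state lie? The transition state lies at 35% of the stretch of the path in which the bonds change.

How high is the climb? The calculation gives a barrier in electronic energy above the complex of the two partners at ωB97M-V/def2-TZVP//B3LYP-D3(BJ)/def2-SVP in the gas phase that comes to 25.0 kcal/mol. Beside it stands a barrier in electronic energy above the complex of the two partners at B3LYP-D3(BJ)/def2-SVP in the gas phase that comes to 19.1 kcal/mol. The blind forecast of 23.0 kcal/mol for the barrier in electronic energy above the complex of the two partners at B3LYP-D3(BJ)/def2-SVP in the gas phase came out 3.9 kcal/mol too high.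

On the position of the saddle point, the blind forecast that the transition state would be central does not hold: judged by how far the bond changes have come at the transition state, 27% on average (under 40% early, over 60% late), the transition state is early; the per cent of the stretch says where it lies on the way, which is another measure.

Do C10-C9 and O6-C3 change together or one after the other? The blind forecast that C10-C9 would change before O6-C3 along the path holds: along the path C10-C9 changes before O6-C3. C10-C9 is half changed at 38% of the stretch of the path in which the bonds change, and O6-C3 is half changed at 67% of that stretch.

The blind forecast that the path would run in one stage holds: the path runs in one stage.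

Now look again at O6-C3 and C10-C9. 76% into the stretch of the path in which the bonds change, the electronic energy at B3LYP-D3(BJ)/def2-SVP in the gas phase stands at 2.5 kcal/mol above the complex of the two partners; O6-C3 is 1.84 Å long (bond order 0.65), C10-C9 is 1.54 Å long (0.91).

At 76% of that stretch the path is not yet at its end: the energy there lies 58.2 kcal/mol above the minimum at the product end of the path. The whole step carries a reaction energy of -55.7 kcal/mol in electronic energy between the minima at the two ends of the path at B3LYP-D3(BJ)/def2-SVP in the gas phase.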